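Note to self on this one step: `COc1c(cc(CC)[c:1](c1C(NC[C@@H]1CCCN1CC)=O)[O-:4])F.[CH2:2](c1ccc(F)cc1)[Br:8]>>C1[C@H](N(CC)CC1)CNC(c1[c:1]([O:4][CH2:2]c2ccc(F)cc2)c(cc(F)c1OC)CC)=O.[Br-:8]`.

First thought on seeing the structures: the forecaster pictured O4 attacking C2 from the side opposite the departing bromide. It reasoned that the anion would cling to the fluorobenzyl bromide in a stabilised cluster, so the barrier would be the climb out of that cluster. The forecaster expected a nucleophile less reactive than a simple aryloxide. It argued that the neighbouring amide would draw some charge off the oxygen and that the grip of the amide's nitrogen-hydrogen unit on O4 would have to loosen as O4 reached C2. The forecaster reasoned that the ring next to C2 should ease the barrier through overlap with the changing bonds. The forecaster judged bromide a good leaving group. It assumed that the free-energy correction would change the barrier only a little, since the partners would be associated beforehand. The forecaster concluded that the transition state should show C2-Br8 stretched and O4-C2 partly formed.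

As drawn, the step is a substitution of halide by an aryloxide.

Reading the drawing myself: O4 is bonded to C1, and the two ring neighbours of C1 carry the ethyl group and the amide group. The amide nitrogen carries a methylene group joined to a five-membered ring, and the ring nitrogen bears an ethyl group. C2 is the methylene carbon of the fluorobenzyl bromide. O4-C2 forms and C2-Br8 breaks, and the product side carries its negative charge on bromide.

Behind the structures and energies stands the neural network potential OrbMol v2. Barriers start from the complex of both partners, in gas-phase free energy (low modes treated after Grimme, at 298 K and 1 atm), unless noted.

Now the height of the step. The calculation shows a barrier that comes to 16.3 kcal/mol. The blind forecast of 13.0 kcal/mol for the barrier turned out 3.3 kcal/mol too low. The path was followed from a single initial conformer.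

Charges and Wiberg bond orders are those of GFN2-xTB. The saddle point has O4-C2 with a bond order of 0.29 at the transition state, C2-Br8 with a bond order of 0.46 and C1-O4 with a bond order of 1.28.

Next, the carbon-bromine distance. The reactant side has a C2-Br8 distance of 1.98 Å at the reactant end of the path, and the optimised saddle point has C2-Br8 of length 2.51 Å at the transition state. The forecast of 2.40 Å for C2-Br8 proved 0.11 Å too short.

Over to the oxygen side. The product shows O4-C2 measuring 1.45 Å at the path's product end, and the saddle point shows an O4-C2 distance of 2.08 Å at the saddle. The forecast of 2.05 Å for O4-C2 lay 0.03 Å too short. The potential mimics ωB97M-V with def2-TZVPD.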